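Two bonds change in `COC[C@@H]1[NH:2][CH2:8]1>>COC[C@@H]1[NH2+:2][CH-:8]1`: C8-H8 breaks and N2-H8 forms. Which other reactions change the same two bonds, and how high are their barriers? Before that question can be taken up, the case itself has to be read from its drawings.

The reactant `COC[C@H]1[CH2:8][NH:2]1` holds a ring of three atoms, made of the nitrogen N2, the methylene carbon C8 and a stereocentre that carries a methoxymethyl side chain. N2 bears one hydrogen and C8 bears two, one of them H8. In the product `COC[C@H]1[CH-:8][NH2+:2]1` the same ring is still closed and the side chain is untouched. What has moved is H8 alone. N2 now holds two hydrogens and a formal positive charge, and C8 keeps one hydrogen and a formal negative charge. The two charged atoms are direct neighbours in the ring, so the hydrogen passes between bonded atoms. At the transition state the reacting atoms N2, H8 and C8 form a ring of three atoms.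

How high is the climb for such a shift, and where does the product lie? An energy needs its convention, and what follows is electronic energy at ωB97M-V/def2-TZVP on geometries from B3LYP-D3(BJ)/def2-SVP in the gas phase wherever nothing else is named, with each barrier counted from the minimum at the reactant end of the path. For this reaction the optimised path has a barrier of 66.8 kcal/mol in electronic energy above the minimum at the reactant end of the path at ωB97M-V/def2-TZVP//B3LYP-D3(BJ)/def2-SVP in the gas phase. The product end of the path is reached with a reaction energy of 51.3 kcal/mol in electronic energy between the minima at the two ends of the path at ωB97M-V/def2-TZVP//B3LYP-D3(BJ)/def2-SVP in the gas phase. Where along the path does the saddle point stand? The saddle point is central.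

Now the opening question returns. What makes a set of reactions one class with this one, and over which of them are its statistics counted? The class is defined by the bonds that form and break (N2-H8 forms, and C8-H8 breaks), by one reactant molecule and by the data set of Grambow, Pattanaik and Green, computed anew at B3LYP-D3(BJ)/def2-SVP; nothing else is shared by rule. The numbers of the class are counted over 52 of the reactions of this class from the data set of Grambow, Pattanaik and Green that we have computed anew, drawn by lot, each with a path of our own that joins its two ends. The anchor taken from this set is a median barrier of the class of 75.6 kcal/mol in electronic energy above the minimum at the reactant end of the path. Toward the bottom of the distribution stands a 10th-percentile barrier of the class of 64.9 kcal/mol. The energies between the ends of the paths are summarised by a median reaction energy of the class of 51.0 kcal/mol in electronic energy.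

What does a card of this kind say about the present hydrogen shift when the shift itself is held back from the count? In the comparison with the computed path, the class card's estimate of 75.8 kcal/mol for the barrier in electronic energy above the minimum at the reactant end of the path at ωB97M-V/def2-TZVP//B3LYP-D3(BJ)/def2-SVP in the gas phase, made without this reaction, came out 9.0 kcal/mol too high. How good is the same procedure across the set? The test by omission yields a mean absolute error of 8.9 kcal/mol for the card's own estimate of the barrier in electronic energy (the median of the other members), each member left out in turn.

The lengths of the two changing bonds at the saddle point remain. How long are they where the energy is at its maximum? The statistics of the set include a median N2-H8 length of 1.18 Å at the transition states of the class and a median C8-H8 length of 1.39 Å, and beside the latter a 10th-percentile C8-H8 length of 1.35 Å. For the forming bond, the class card's estimate of 1.18 Å for N2-H8 at the transition state, made without this reaction, came out exactly right. For the breaking bond, the class card's estimate of 1.39 Å for C8-H8 at the transition state, made without this reaction, came out exactly right. The optimised saddle point of this reaction has 1.18 Å for N2-H8 and 1.39 Å for C8-H8 at the transition state.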